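Which bonds change in this step, and what does the calculation say about its barrier?

Let us begin with the groups on the reacting atoms, as drawn: `CC(C)(c1ccc(F)cc1)[S@H+:2][SiH2-:3]>>CC(C)(c1ccc(F)cc1)[S:2][SiH3:3]`.

As drawn, from left to right, this step is a shift of a hydrogen from sulfur to silicon in the Lewis adduct of a silylene with a single thiol molecule, the second half of the insertion into the S-H bond, computed in the gas phase.

Take the reactant atom by atom. S2 carries the formal positive charge and has three partners: H2, Si3 and a carbon. That carbon bears two methyl groups and a benzene ring, and the ring has a fluorine para to the point of attachment. Si3 carries the formal negative charge and also has three partners: S2 and two hydrogens. Those two hydrogens have no labels, as they take no part in the bond changes.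

Now compare the product. The S2-H2 bond breaks and the Si3-H2 bond forms, in the same step. H2 passes from S2 to Si3. The product is a neutral molecule with no formal charge on either reacting atom. S2 has two partners there, the carbon and Si3. Si3 has four: S2 and three hydrogens, with the former H2 among them.

One level serves throughout, B3LYP-D3(BJ)/def2-SVP, and the energies are electronic; the geometries are those optimised in the gas phase, and a solvent model enters by single-point energies on them; a barrier is counted from the reactant at its lowest located minimum. This step's barrier is 17.8 kcal/mol in the gas phase and 19.7 kcal/mol in a conductor-like polarizable continuum model of toluene, a shift of +1.9 kcal/mol with the change of medium. Taking the 141 counted steps of the class together, eight of ten shifts lie from +1.5 kcal/mol to +2.4 kcal/mol, around a median of +2.0 kcal/mol; this step is one of the counted; it lies within that span. Where a further step of this class comes in, to get the barrier in the conductor-like model of toluene, add 2.0 kcal/mol to the one in the gas phase, plus or minus 0.5 kcal/mol (so far does the span reach from its median); the margin is on the shift alone, not on how true the continuum model is. Carried out on this step, the rule gives 17.8 kcal/mol plus 2.0 kcal/mol, that is 19.8 kcal/mol; the calculation in the conductor-like model of toluene gives 19.7 kcal/mol, a distance of 0.1 kcal/mol, inside the margin; the barrier in the gas phase, left as it is, lies 1.9 kcal/mol from the value computed in the conductor-like model of toluene.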